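As drawn, the dipole `[CH2-:8]/[N+:3](C)=[CH:7]\C#N` has a nitrogen, N3, that bears a methyl group and sits between two carbon ends: C8 is a bare methylene carrying the formal negative charge, and C7 carries a cyano group. Its partner `[CH2:2]=[CH:1]C(=O)N(C)C` has an alkene whose inner carbon C1 is attached to the dimethylamide carbonyl, with C2 as the unsubstituted end. In the product `CN(C)C(=O)[C@@H:1]1[CH2:2][CH2:8][N:3](C)[C@@H:7]1C#N` the C7-C1 bond forms and the C8-C2 bond forms, so a five-membered ring with one nitrogen closes in the same step. The transition state is exo, with the acrylamide s-cis.

The forecaster reasoned that a dipole of this type should react readily with such an alkene. It reasoned that the dimethylamide should activate the alkene only weakly, and that the cyano group on the dipole should take away some of its reactivity. The forecaster concluded that a clearly positive climb should remain. For the reaction energy, the forecaster argued that trading a charged dipole and a pi bond for two new sigma bonds should release much energy, and that the loss of the dipole's delocalisation should temper this release.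

A convention is needed at this point: what follows is electronic energy at ωB97M-V/def2-TZVP on geometries from B3LYP-D3(BJ)/def2-SVP in the gas phase wherever nothing else is named, with each barrier counted from the separated molecules. For the saddle point the calculation returns a barrier of -2.4 kcal/mol in electronic energy above the separated molecules at ωB97M-V/def2-TZVP//B3LYP-D3(BJ)/def2-SVP in the gas phase. On the height of this saddle point, the blind forecast of 10.0 kcal/mol for the barrier in electronic energy above the separated molecules at ωB97M-V/def2-TZVP//B3LYP-D3(BJ)/def2-SVP in the gas phase lies 12.4 kcal/mol over the calculated value. The ring closure itself comes with a reaction energy of -62.4 kcal/mol in electronic energy between the separate, relaxed molecules of the two sides at ωB97M-V/def2-TZVP//B3LYP-D3(BJ)/def2-SVP in the gas phase. The blind forecast of -44.0 kcal/mol for the reaction energy in electronic energy between the separate, relaxed molecules of the two sides at ωB97M-V/def2-TZVP//B3LYP-D3(BJ)/def2-SVP in the gas phase lies 18.4 kcal/mol over the calculated value.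

The same saddle point carries other numbers once the kind of energy changes. Zero-point energy is the vibrational energy that a molecule keeps even in its lowest vibrational state. Including it leads to a barrier of -0.6 kcal/mol in electronic energy with zero-point energy above the separated molecules at ωB97M-V/def2-TZVP//B3LYP-D3(BJ)/def2-SVP in the gas phase. The next kind is a barrier of -1.4 kcal/mol in enthalpy above the separated molecules at ωB97M-V/def2-TZVP//B3LYP-D3(BJ)/def2-SVP in the gas phase. Then comes a barrier of 13.8 kcal/mol in free energy (harmonic, 1 atm) above the separated molecules at ωB97M-V/def2-TZVP//B3LYP-D3(BJ)/def2-SVP in the gas phase, and going from electronic energy to free energy (harmonic, 1 atm) at B3LYP-D3(BJ)/def2-SVP in the gas phase raises the barrier, counted from the separated molecules, by 16.2 kcal/mol. With the other treatment of the low modes the result is a barrier of 13.6 kcal/mol in free energy (low modes after Grimme, 1 atm) above the separated molecules at ωB97M-V/def2-TZVP//B3LYP-D3(BJ)/def2-SVP in the gas phase. Changing the standard state as well leaves a barrier of 11.7 kcal/mol in free energy (low modes after Grimme, 1 M) above the separated molecules at ωB97M-V/def2-TZVP//B3LYP-D3(BJ)/def2-SVP in the gas phase.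

The level of theory remains to be varied on fixed geometries: with the saddle point and the minima on both sides kept as optimised at B3LYP-D3(BJ)/def2-SVP, the barrier in electronic energy above the separated molecules in the gas phase comes to -6.8 kcal/mol at B3LYP-D3(BJ)/def2-SVP, -6.2 kcal/mol at M06-2X/6-31G(d), -2.9 kcal/mol at M06-2X/def2-TZVP, -7.4 kcal/mol at PBE0-D3(BJ)/def2-SVP and -2.4 kcal/mol at ωB97M-V/def2-TZVP. Against the geometry's own level, in electronic energy in the gas phase, the change from B3LYP-D3(BJ)/def2-SVP to M06-2X/6-31G(d)//B3LYP-D3(BJ)/def2-SVP moves the barrier, counted from the separated molecules, by 0.6 kcal/mol, which counts as about the same. Likewise, in electronic energy in the gas phase, the change from B3LYP-D3(BJ)/def2-SVP to PBE0-D3(BJ)/def2-SVP//B3LYP-D3(BJ)/def2-SVP moves the barrier, counted from the separated molecules, by 0.6 kcal/mol, which counts as about the same. For the same functional family with the other basis, in electronic energy in the gas phase, the change from B3LYP-D3(BJ)/def2-SVP to M06-2X/def2-TZVP//B3LYP-D3(BJ)/def2-SVP raises the barrier, counted from the separated molecules, by 3.9 kcal/mol.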